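`C[C:9]1(C)[O:3][CH:8]=[C:2]1c1cccc(F)c1>>C[C:9](C)=[C:2](c1cccc(F)c1)[CH:8]=[O:3]`

`CCC(=O)[C:2]1=[CH:8][O:3][C:9]1(C)C>>CCC(=O)[C:2]([CH:8]=[O:3])=[C:9](C)C`

The two reactions shown share their class: either one, taken from left to right as drawn, is a four-electron ring opening of a 2H-oxete.

Same in both: the left-hand side is a four-membered ring of three carbons and one oxygen, with one double bond in the ring. Going round it: O3, C8, C2, C9. C8 is the ring carbon with a hydrogen, C9 the one with two methyl groups, and C8-C2 is the ring's double bond. The right-hand side has no such ring. It is an open chain in which C8 is an aldehyde carbon with O3 as its carbonyl oxygen, and C2 is double-bonded to C9.

What changes, told once for both reactions: O3-C9 breaks, so the right-hand side has no bond between those two atoms. O3-C8 rises to a double bond, C2-C9 rises to a double bond, and C8-C2 drops to a single bond.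

The one changed group stands on C2. The 3-fluorophenyl member has a benzene ring there, bound through a ring carbon, with fluorine meta to that point of attachment. The propanoyl member has a three-carbon acyl group there, bound through its carbonyl carbon. In each member, on each side, that group sits directly on C2, an atom whose bonds change.

Two reaction energies within 1.0 kcal/mol of each other are too close to call; otherwise the more negative one is named as the lower; only the medium changes; the reaction energies stay electronic and at B3LYP-D3(BJ)/def2-SVP; one definition serves both members: right-hand side less left-hand side, taken between the reactant and the product, each at its lowest located minimum; reactants and products keep their gas-phase structures, and the solvent model is applied to these in a single-point calculation. In the gas phase, -18.8 kcal/mol is computed as the reaction energy of the 3-fluorophenyl member, -16.0 kcal/mol as that of the propanoyl member, so that the 3-fluorophenyl member lies 2.8 kcal/mol lower. Taken in a conductor-like polarizable continuum model of toluene, the reaction energy is -18.9 kcal/mol in the 3-fluorophenyl member's case and -16.5 kcal/mol in the propanoyl member's, so that the 3-fluorophenyl member lies 2.4 kcal/mol lower. The difference, the propanoyl member's reaction energy less the 3-fluorophenyl member's, is what a formal exchange would cost or give: the propanoyl member's reaction forwards together with the 3-fluorophenyl member's backwards. Between the gas phase and the conductor-like model of toluene the shifts in reaction energy are -0.1 kcal/mol for the 3-fluorophenyl member, -0.5 kcal/mol for the propanoyl member; the difference between the two changes by 0.4 kcal/mol, from +2.8 kcal/mol to +2.4 kcal/mol. Within the class (368 counted pairs from 264 reactions), 0.3 kcal/mol is the median size of a difference's change, 0.5 kcal/mol that of a reaction energy's shift; in eight pairs out of ten the change is 0.6 kcal/mol or less; a lower member is named in the gas phase in 303 pairs; in the conductor-like model of toluene that member stays lower in 295, gives way in none, and the call is too close in 8; this pair is part of that count. Looking ahead to the next pair of this class, the difference in the conductor-like model of toluene can be put equal to the one in the gas phase, a rule that is off by 0.6 kcal/mol or less eight times out of ten; the ranking is kept in 295 of 303 ranked pairs; for a single reaction energy the median shift is 0.5 kcal/mol, above the difference's 0.3 kcal/mol yet under two times that; whether the continuum model is right in itself, these counts do not say. In this pair the difference changes by 0.4 kcal/mol, within the rule's 0.6 kcal/mol; and the 3-fluorophenyl member keeps the lower reaction energy from the gas phase to the conductor-like model of toluene.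

How often such an estimate holds was counted on some computed cases of the class; for further cases it may hold less often.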